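`CCC(=O)C(C)(C)[C:3]#[CH:7].C[S:9][OH:4]>>CCC(=O)C(C)(C)/[CH:3]=[CH:7]/[S@:9](C)=[O:4]`

`CC(C)(c1c(F)c(F)c(F)c(F)c1F)[C:3]#[CH:7].C[S:9][OH:4]>>CC(C)(c1c(F)c(F)c(F)c(F)c1F)/[CH:3]=[CH:7]/[S@:9](C)=[O:4]`

Read from left to right, both reactions drawn here are of one class: each is a syn addition of a sulfenic acid to an alkyne over five centres, giving the vinyl sulfoxide.

One group separates the two alkynes: the propanoyl member carries a propanoyl group, and the pentafluorophenyl member carries a pentafluorophenyl ring in that same place. The rest of the alkyne is shared. It is a terminal alkyne, with C3 triple-bonded to C7, C7 bearing its own hydrogen, and C3 bonded to a quaternary carbon with two methyl groups. That quaternary carbon also bears the changed group. In the propanoyl member this is a ketone, its carbonyl carbon bonded to the quaternary carbon and to an ethyl group. In the pentafluorophenyl member it is a benzene ring joined through one ring carbon, with fluorine on each of the other five. The partner in both reactions is methanesulfenic acid: a methyl group on S9, and S9 bonded to O4, which bears H4.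

In both reactions C3-H4 forms, C7-S9 forms and O4-H4 breaks, while C3-C7 drops to a double bond and O4-S9 rises to a double bond. The quaternary carbon changes no bond and lies between C3 and the changed group, so that group stands not on a reacting atom but on a neighbour of one. Each product is a vinyl sulfoxide. C3 bears the former H4 and the quaternary carbon, C7 bears its hydrogen and the sulfur, and the sulfur keeps its methyl group and its oxygen. The quaternary carbon and the sulfur are drawn trans across the double bond.

A gap is called only where it is larger than 1.0 kcal/mol; the two barriers have the same kind of zero: the separated molecules; each structure is the one optimised in the gas phase, with the solvent model added by a single-point calculation; all barriers here are electronic energies from one level, B3LYP-D3(BJ)/def2-SVP.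

The propanoyl member comes to a barrier of 8.6 kcal/mol in the gas phase, the pentafluorophenyl member to one of 6.5 kcal/mol; the pentafluorophenyl member's is the lower by 2.1 kcal/mol.

In a conductor-like polarizable continuum model of toluene the calculation gives 10.2 kcal/mol for the propanoyl member and 8.4 kcal/mol for the pentafluorophenyl member, a gap of 1.8 kcal/mol with the pentafluorophenyl member as the lower.

The barriers move by +1.6 kcal/mol for the propanoyl member and by +1.9 kcal/mol for the pentafluorophenyl member between the gas phase and the conductor-like model of toluene; the gap between the two, counted as the pentafluorophenyl member's barrier less the propanoyl member's, changes from -2.1 kcal/mol to -1.8 kcal/mol, by 0.3 kcal/mol.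

For the 274 pairs counted in this class, which 197 reactions make up, the median size of a barrier's move is 1.8 kcal/mol, that of a gap's move 0.2 kcal/mol; 0.4 kcal/mol or less is the move of eight gaps in ten; the order that is called in the gas phase, in 119 pairs, stands in the conductor-like model of toluene in 111, is turned round in none and is too close to call in 8; this pair is among those counted.

As for a further pair of this class, carry the gap over from the gas phase to the conductor-like model of toluene unchanged and allow 0.4 kcal/mol, which covers eight cases of ten; the barriers themselves move at least twice as far: 1.8 kcal/mol in the median against 0.2 kcal/mol; how true the continuum model is lies outside these numbers.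

This pair's own move of the gap, 0.3 kcal/mol, lies within the 0.4 kcal/mol that covers eight cases of ten; the pentafluorophenyl member has the lower barrier in the gas phase and in the conductor-like model of toluene alike: the order holds.

How often such an estimate holds was counted on some computed cases of the class; for further cases it may hold less often.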